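`CC(C)(c1o[c:6]([c:3]([n:7]1)-[c:8]1[c:9]([F:4])ccc[cH:5]1)C(N1CCN(CC1)c1cc(Cl)ccc1)=[O:2])C`

Look first at the single bond C8-C3, the one that moves. It joins carbon C3 of the five-membered oxazole to carbon C8 of the six-membered fluorophenyl ring, and the tertiary amide on C6 sits beside it. Here is the whole molecule: `CC(C)(c1o[c:6]([c:3]([n:7]1)-[c:8]1[c:9]([F:4])ccc[cH:5]1)C(N1CCN(CC1)c1cc(Cl)ccc1)=[O:2])C` The piperazine with its chlorophenyl ring and the tert-butyl group on the oxazole lie away from this bond. The motion is the passage of two linked aromatic rings through one plane. Around C8-C3, C5 bears a hydrogen, C9 bears a fluorine, N7 is bare and C6 bears an acyl carbon. The source of both energies and geometries is OrbMol v2, a neural network potential.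

The forecaster worked from the drawing alone. In the flat form the fluorine on C9 lay beside N7, and the forecaster saw no real steric clash there, only electrostatic repulsion between the fluorine and the nitrogen lone pair, eased by the wide exterior angles of the five-membered ring. On the other edge H5 pushed against the amide on C6, which the forecaster thought could twist further out of the oxazole plane or turn its oxygen O2 toward H5 for a mildly attractive contact. Flattening also gained conjugation between the rings, which offset part of the penalty. The forecaster therefore looked for a modest barrier, with the amide adjusting along the path instead of meeting a hard clash. The starting form was pictured as clearly twisted by the ortho groups, yet short of perpendicular, as conjugation still favoured partial overlap.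

Here is what the calculation gave, point by point. The twist of one ring against the other goes from about 50° in the form it leaves to 2° at the saddle point and to about 45° in the form it reaches. At the saddle point C9 faces N7 and C5 faces C6. The dihedral angle C9-C8-C3-C6 is -179° at the transition state. Now take the two edges of the ring in turn. On the edge where C9 faces N7, the closest contact at the transition state is F4···N7 at 2.65 Å. Where C5 passes C6, the nearest approach is H5···O2 at 2.21 Å. The potential imitates ωB97M-V/def2-TZVPD. The hinge comes next. C8-C3 is 1.47 Å at all three points. In the form it leaves the angle C8-C3-C6 is 130°, at the transition state 131°, in the form it reaches 129°. Then come the energies. Barriers start from the first minimum, as gas-phase electronic energy. The whole turn costs a climb of 2.9 kcal/mol to the saddle point. The path began from a single initial conformer. End minus start comes to 0.9 kcal/mol, and the two count as level. Only this passage was computed, not the one that brings C9 past C6. Set the forecast beside these numbers. On the barrier the forecaster offered 3.5 kcal/mol, which is 0.6 kcal/mol too high. For the twist at the start the guess stood at 42°, about 8° too narrow.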